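Two bonds have to be broken in `COC(=O)[C@H]1[C@H](C(C)=O)[C@@:7]2(C)[N:1]=[N:2][C@@H:8]1[N:6]=[N:5]2>>COC(=O)[C@H]1[C@H](C(C)=O)[C:7](C)=[N:1][N:2]=[CH:8]1.[N:6]#[N:5]`: C7-N5 and N6-C8, and no two atoms that start apart end up joined. The step drawn here, read from left to right, is a retro-Diels-Alder loss of dinitrogen from the bicyclic adduct of an azine and an alkene.

The reactant `COC(=O)[C@@H]1[C@H:8]2[N:6]=[N:5][C@:7](C)([N:1]=[N:2]2)[C@H]1C(C)=O` is a bicycle with two bridgehead carbons, C7 and C8, linked by three bridges of two atoms each. One bridge runs from C7 through N1 and N2 to C8, and N1-N2 is drawn as a double bond. A second runs from C7 through N5 and N6 to C8, and N5-N6 is also drawn as a double bond. The third consists of two saturated ring carbons, bonded to each other, each carrying one hydrogen. Each pair of bridges closes a six-membered ring, which gives three such rings in the drawing.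

Breaking C7-N5 and N6-C8 removes the whole second bridge. N5 and N6 leave as `[N:6]#[N:5]`, and N5-N6, a double bond in the reactant, is the triple bond of that small molecule. The ring that remains is `COC(=O)[C@@H]1[CH:8]=[N:2][N:1]=[C:7](C)[C@H]1C(C)=O`, a six-membered ring of C7, N1, N2, C8 and the two saturated carbons. Within it, C7-N1 rises to a double bond and C8-N2 rises to a double bond, while N1-N2 drops to a single bond. The product ring thus holds two carbon-nitrogen double bonds joined through a nitrogen-nitrogen single bond.

The substituents are all drawn on the carbon part of the skeleton. C7 bears a methyl group, and C8 bears a hydrogen. The ring carbon bonded to C7 carries an acetyl group, and the ring carbon bonded to C8 carries a methyl ester group. Neither carbonyl group stands on a bridgehead: each is attached one atom away from it. The two breaking bonds therefore end on carbons with different groups: C7-N5 on the carbon with the methyl group, N6-C8 on the carbon with the hydrogen. The acetyl and ester groups keep their places from reactant to product, on the same two saturated carbons.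

Energies are electronic, at B3LYP-D3(BJ)/def2-SVP in the gas phase, counted from the minimum at the reactant end of the path; how far a bond has come means the share made of its change in Wiberg bond order between the path's two ends. This step's barrier is 9.3 kcal/mol and its reaction energy -38.2 kcal/mol. At the saddle point C7-N5 measures 1.83 Å (bond order 0.55) and N6-C8 measures 1.79 Å (bond order 0.58). 42%: so far, on the mean, the two breaking bonds have come at the saddle point; over 376 steps of the class, computed alike, the median is 39%, and the middle eight tenths run from 36% to 42%: this step lies at the upper edge of that span, within a point of its end. Up to a reaction energy of -35.3 kcal/mol, their median, these steps make up the more downhill half, with saddle points at a median of 38%; the other half at 39%: within a point of each other: in this class the two halves do not part; this step is of the more downhill half. Beside two other classes computed alike, from the most downhill on, each with its median reaction energy and the median of how far the bonds have come at its saddle points: this step's own class, 376 steps: -35.3 kcal/mol, 39%; 407 steps of the kind a 1,3-dipolar cycloaddition of a nitrone to an alkene: -20.2 kcal/mol, 39%; 328 steps of the kind a loss of carbon monoxide from a furan-2,3-dione to an alpha-oxoketene: +19.0 kcal/mol, 68%. On a next step of this step's class allow for 3 points to either side of the class's median: eight of ten or more of its steps lie within that.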